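`F/[CH:7]=[CH:4]/[CH:2]=[CH2:6].Fc1cccc([CH:3]=[O:8])c1`

What happens to this step when the aryl group on C3 changes from 3-fluorophenyl to 2-chlorophenyl? Let us draw the 3-fluorophenyl case: `F/[CH:7]=[CH:4]/[CH:2]=[CH2:6].Fc1cccc([CH:3]=[O:8])c1>>Fc1cccc([C@H:3]2[CH2:6][CH:2]=[CH:4][C@H:7](F)[O:8]2)c1`. The diene `[CH2:6]=[CH:2]/[CH:4]=[CH:7]/F` meets the aldehyde `[O:8]=[CH:3]c1cccc(F)c1`. Two bonds form, C6-C3 and C7-O8, and the product carries a six-membered ring that holds O8. C3-O8 drops to a single bond, C6-C2 and C4-C7 each drop to a single bond, and C2-C4 rises to a double bond. The other member has the same diene and the aldehyde `[O:8]=[CH:3]c1ccccc1Cl`, with chlorine on the ring carbon next to the one bonded to C3.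

The group we vary sits directly on C3, an atom that gains a bond. O8, its neighbour, gains the other new bond. Does the barrier move, and in which direction? Does C6-C3 respond at the transition state, or C7-O8, one atom further off? And where does the step end?

Energies come in here: unless something else is named, an energy here is an electronic energy at ωB97M-V/def2-TZVP on geometries from B3LYP-D3(BJ)/def2-SVP in the gas phase and a barrier is counted from the separated molecules. In the calculation, from the 2-chlorophenyl member to the 3-fluorophenyl member the barrier in electronic energy above the separated molecules at ωB97M-V/def2-TZVP//B3LYP-D3(BJ)/def2-SVP in the gas phase goes up by 1.6 kcal/mol, from 21.8 kcal/mol to 23.4 kcal/mol.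

Now we turn to the two transition states. Bond orders are Wiberg bond orders in the IAO basis and charges are IAO charges, at B3LYP-D3(BJ)/def2-SVP. In the 3-fluorophenyl member the reacting atoms form a ring of six atoms, exo. In the 2-chlorophenyl member they form a ring of six atoms, exo. How far along the path do we stand? The transition state is early in both members. We take C6-C3 on the atom that carries the group, then C7-O8, then the charges on their four atoms, and the two members are about the same in the mean share of their change in bond order that the two forming bonds have made, the charge on C6, the charge on C7, the charge on C3, the charge on O8 and the synchronicity, all at the transition state.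

At the far end of the path, the reaction energy in electronic energy between the separate, relaxed molecules of the two sides at ωB97M-V/def2-TZVP//B3LYP-D3(BJ)/def2-SVP in the gas phase for the 2-chlorophenyl member, -35.4 kcal/mol, is lower than that for the 3-fluorophenyl member, -33.5 kcal/mol. We close on the geometry's own energies, where the barrier in electronic energy above the separated molecules at B3LYP-D3(BJ)/def2-SVP in the gas phase for the 2-chlorophenyl member, 16.6 kcal/mol, is lower than that for the 3-fluorophenyl member, 18.5 kcal/mol.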